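I start with the drawing: `C/[N:2]=[N+:8](\C)[N-:6]C(=O)C(F)(F)F.N#C[C:4](C#N)=[CH2:3]>>C[N:2]1[N:8](C)[N:6](C(=O)C(F)(F)F)[C:4](C#N)(C#N)[CH2:3]1`. C4 carries two cyano groups. C3 is a bare methylene end, double-bonded to C4. N2 and N8 each carry a methyl group. N6 carries the trifluoroacetyl group. The drawing puts the negative charge on N6 and the positive charge on N8.

Two bonds must form: N2-C3 and N6-C4. N2-N8 drops to a single bond. C3-C4 drops to a single bond as well. The product holds a five-membered ring of three nitrogens and two carbons. The step drawn here, read from left to right, is a 1,3-dipolar cycloaddition of an azimine to an alkene.

I have four questions. How high is the barrier? Which kind of energy do I quote it in? Where do I start counting? Where does the step end?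

I fix my terms now. What follows is electronic energy at ωB97M-V/def2-TZVP on geometries from B3LYP-D3(BJ)/def2-SVP in the gas phase wherever nothing else is named, with each barrier counted from the separated molecules. For bare electronic energy I write down a barrier of 9.9 kcal/mol in electronic energy above the separated molecules at ωB97M-V/def2-TZVP//B3LYP-D3(BJ)/def2-SVP in the gas phase.

Zero-point energy is the vibrational energy that a molecule keeps even in its lowest state. With that term in, I have a barrier of 11.5 kcal/mol in electronic energy with zero-point energy above the separated molecules at ωB97M-V/def2-TZVP//B3LYP-D3(BJ)/def2-SVP in the gas phase. Enthalpy is my next stop, and I note a barrier of 11.0 kcal/mol in enthalpy above the separated molecules at ωB97M-V/def2-TZVP//B3LYP-D3(BJ)/def2-SVP in the gas phase. The harmonic treatment of free energy brings me to a barrier of 25.4 kcal/mol in free energy (harmonic, 1 atm) above the separated molecules at ωB97M-V/def2-TZVP//B3LYP-D3(BJ)/def2-SVP in the gas phase. Low modes come next, and the Grimme treatment gives a barrier of 25.7 kcal/mol in free energy (low modes after Grimme, 1 atm) above the separated molecules at ωB97M-V/def2-TZVP//B3LYP-D3(BJ)/def2-SVP in the gas phase.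

The standard state is my last switch. For harmonic modes I note a barrier of 23.5 kcal/mol in free energy (harmonic, 1 M) above the separated molecules at ωB97M-V/def2-TZVP//B3LYP-D3(BJ)/def2-SVP in the gas phase. With the Grimme treatment I note a barrier of 23.8 kcal/mol in free energy (low modes after Grimme, 1 M) above the separated molecules at ωB97M-V/def2-TZVP//B3LYP-D3(BJ)/def2-SVP in the gas phase.

Now the starting point. So far I have counted from the separated molecules. The two partners can also form a complex, and I can count from there. Back in electronic energy, I write down a barrier of 22.1 kcal/mol in electronic energy above the complex of the two partners at ωB97M-V/def2-TZVP//B3LYP-D3(BJ)/def2-SVP in the gas phase. Counted from the complex of the two partners the barrier in electronic energy at B3LYP-D3(BJ)/def2-SVP in the gas phase is 15.6 kcal/mol higher than counted from the separated molecules. One caution: in a basis of this size each partner borrows the other's basis functions once the two are close, which lowers the complex and the transition state by a few kcal/mol against the separated molecules (basis-set superposition).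

Where does the step lead? The ring closes with a -12.6 kcal/mol reaction energy in electronic energy between the minima at the two ends of the path at ωB97M-V/def2-TZVP//B3LYP-D3(BJ)/def2-SVP in the gas phase. The calculation also reports a -7.2 kcal/mol reaction energy in electronic energy between the minima at the two ends of the path at B3LYP-D3(BJ)/def2-SVP in the gas phase.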